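Student: When the diazo ketone meets the vinyl sulfide, how does the ring close, and how high is the climb?

Tutor: Let us begin with what is drawn. One partner is `CC(=O)[CH:8]=[N+:4]=[N-:9]`. Its carbon C8 bears one hydrogen and an acetyl group, and it is doubly bonded to N4, which carries a formal positive charge. N4 is in turn doubly bonded to the terminal nitrogen N9, which carries the formal negative charge. The other partner is `CS[C:5](C)=[CH2:6]`. Here C5 bears a methyl group and a methylsulfanyl group, while C6 is a plain methylene end. The product is `CS[C@:5]1(C)[N:9]=[N:4][C@@H:8](C(C)=O)[CH2:6]1`, a ring of five atoms as drawn, in which C5 keeps its methyl and methylsulfanyl groups and C8 keeps its acetyl group.

Now compare the two sides. C8-C6 forms, and N9-C5 forms. C8-N4 drops to a single bond, and C6-C5 drops to a single bond. The nitrogen pair is drawn double on both sides, so I give it no word of change. The reacting atoms C8, N4, N9, C5 and C6 make a ring of five atoms at the transition state, and there the acetyl carbonyl group is s-cis to the reacting C8-N4 double bond.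

That leaves questions which the drawing alone leaves open. How many stages does the path have? Where on it does the transition state lie? How do the two new bonds stand against each other there? How high is the barrier?

Two conventions are needed to follow the path. For the energies, what follows is electronic energy at B3LYP-D3(BJ)/def2-SVP in the gas phase wherever nothing else is named, with each barrier counted from the complex of the two partners. For the bonds, the bond orders are of Wiberg's kind, in the IAO basis.

Look at the two gaps between the partners at the reactant end of the path, from C8 to C6 and from N9 to C5. 2% into the stretch of the path in which the bonds change, the electronic energy at B3LYP-D3(BJ)/def2-SVP in the gas phase stands at 11.8 kcal/mol above the complex of the two partners; C8-C6 is 2.59 Å long (bond order 0.06), N9-C5 is 2.56 Å long (0.05).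

As for the number of stages, the path has a single stage. On the place of the top, the transition state lies at 39% of the stretch of the path in which the bonds change, and judged by how far the bond changes have come, the transition state is early. Which of the two new bonds has come further there? In the calculation, C8-C6 and N9-C5 are about equally far along at the transition state.

The height of that top comes out as a barrier of 23.0 kcal/mol in electronic energy above the complex of the two partners at B3LYP-D3(BJ)/def2-SVP in the gas phase. On the same geometries a second method gives a barrier of 25.7 kcal/mol in electronic energy above the complex of the two partners at ωB97M-V/def2-TZVP//B3LYP-D3(BJ)/def2-SVP in the gas phase.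

What remains is the product end, where the same two distances are the thing to watch, along with the energy. 99% into the stretch of the path in which the bonds change, the electronic energy at B3LYP-D3(BJ)/def2-SVP in the gas phase stands at 13.0 kcal/mol below the complex of the two partners; C8-C6 is 1.57 Å long (bond order 0.96), N9-C5 is 1.61 Å long (0.89).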